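The bonds to make in `CC(=O)[N-:1][N+:3](C)=[CH2:9].CCOC[C:6]#[CH:2]>>CCOC[C:6]1=[CH:2][N:1](C(C)=O)[N:3](C)[CH2:9]1` are C9-C6 and N1-C2. Nothing is drawn as breaking outright, but C9-N3 drops to a single bond and C6-C2 drops to a double bond.

As drawn, from left to right, this step is a 1,3-dipolar cycloaddition of an azomethine imine to an alkyne.

Look at the partners the way you would look at them before setting up a flask. In `[CH2:9]=[N+:3](C)[N-:1]C(C)=O`, N1 carries the acetyl group and the formal minus charge, while N3 carries the formal plus charge, a methyl group and the methylene end, C9. In `[CH:2]#[C:6]COCC`, C2 is the bare end of the triple bond and C6 bears the ethoxymethyl side chain. C9 ends up on C6 and N1 ends up on C2, so a five-membered ring closes through N1, N3, C9, C6 and C2. The product `CCOC[C:6]1=[CH:2][N:1](C(C)=O)[N:3](C)[CH2:9]1` keeps the acetyl group on N1, the methyl group on N3 and the side chain on C6.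

How high is the pass to that ring? How much energy comes out once it is shut? And how far do those two numbers differ from one level to another?

The saddle point and the minima on both sides were optimised at B3LYP-D3(BJ)/def2-SVP, and each other level here is a single point on those structures. Energies are given in electronic energy at B3LYP-D3(BJ)/def2-SVP in the gas phase and a barrier is counted from the separated molecules, unless something else is named.

For the pass to the ring, the calculation has a barrier of 7.9 kcal/mol above the separated molecules, in electronic energy at B3LYP-D3(BJ)/def2-SVP in the gas phase. Closing the ring comes with a reaction energy that comes to -66.5 kcal/mol between the separate, relaxed molecules of the two sides, in electronic energy at B3LYP-D3(BJ)/def2-SVP in the gas phase.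

Now another functional on the same basis set: what does PBE0-D3(BJ)/def2-SVP make of these structures? Here the saddle point carries a barrier of 7.1 kcal/mol above the separated molecules, in electronic energy at PBE0-D3(BJ)/def2-SVP//B3LYP-D3(BJ)/def2-SVP in the gas phase. The two sides of the reaction are separated by a reaction energy that comes to -75.9 kcal/mol between the separate, relaxed molecules of the two sides, in electronic energy at PBE0-D3(BJ)/def2-SVP//B3LYP-D3(BJ)/def2-SVP in the gas phase. Set against B3LYP-D3(BJ)/def2-SVP, PBE0-D3(BJ)/def2-SVP//B3LYP-D3(BJ)/def2-SVP moves the barrier, counted from the separated molecules, by 0.8 kcal/mol: the two values count as about the same; both barriers are in electronic energy in the gas phase.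

Then a different basis set: what does B3LYP/6-31G(d) give for the same structures? The saddle point now carries a barrier of 15.6 kcal/mol above the separated molecules, in electronic energy at B3LYP/6-31G(d)//B3LYP-D3(BJ)/def2-SVP in the gas phase. The two sides are separated by a reaction energy that comes to -59.4 kcal/mol between the separate, relaxed molecules of the two sides, in electronic energy at B3LYP/6-31G(d)//B3LYP-D3(BJ)/def2-SVP in the gas phase. Set against B3LYP-D3(BJ)/def2-SVP, B3LYP/6-31G(d)//B3LYP-D3(BJ)/def2-SVP raises the barrier, counted from the separated molecules, by 7.7 kcal/mol; both barriers are in electronic energy in the gas phase.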